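I begin with what the forecaster could see. It had the drawn structures, the list of bonds that change, the level and the medium. It had no number from any calculation.

Let me look at the same drawings. The reactant is `[H]/N=[C:5]1/CN[N:6]1[N:3]=[CH2:2]`. C5 sits in a ring of four atoms and carries an exocyclic imine. N6 is its neighbour in that ring. N6 also carries N3, and N3 is doubly bonded to the methylene carbon C2. The product is `[H]/N=[C:5]1/CN[N:6]=[N:3][CH2:2]1`, a ring of six atoms. What must change? C2-C5 forms. C5-N6 breaks. N6-N3 rises to a double bond. C2-N3 drops to a single bond. The four reacting atoms make a ring of four at the transition state. I commit to that and go on.

Now the forecast. The forecaster pictured a shift of carbon over a three-atom array, and it thought that such a shift would get no special help from its cyclic transition state. The forecaster reasoned that opening the small ring would pay part of the cost. It also reasoned that N6 could push its lone pair toward N3 while C5 took on positive character, and that this push should make the break at C5-N6 cheaper. The forecaster concluded that the barrier would be neither small nor extreme. The forecaster judged the product to be the stabler side, and it expected a central transition state. It expected the breaking bond to be stretched and the forming bond to be the longer of the two.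

Next I turn to the calculation, geometry before anything else. The saddle point shows lengths of 2.63 Å for C2-C5 and 2.26 Å for C5-N6 at the transition state.

How far has each bond come? I need a convention: bond orders are Wiberg bond orders in the IAO basis and charges are IAO charges, at B3LYP-D3(BJ)/def2-SVP on the data set's geometries. On the forming bond: C2-C5 has made 16% of its change in bond order at the transition state. On the breaking bond: C5-N6 has made 78% of its change in bond order. Side by side: C5-N6 is further along than C2-C5 at the transition state. On the average: the two forming and breaking bonds have made 47% of their change in bond order on average at the transition state. For the other two bonds the calculation gives N6-N3 with a bond order of 1.41 and C2-N3 with a bond order of 1.55. For the charges it gives C5 with a charge of 0.29 e, N6 with a charge of -0.23 e and C2 with a charge of -0.31 e.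

Now the energies, and the convention for them: barriers are counted from the reactant as the data set optimised it on its own; unless something else is named they are given in electronic energy, in the gas phase, at B3LYP-D3/TZVP. The saddle point and the energies, at B3LYP-D3/TZVP, come from the RGD1 data set, which assigned the saddle point to this reaction with a trained classifier and reports no path followed from it at a DFT level; ours, on the data set's geometries, are the bond orders and charges, at B3LYP-D3(BJ)/def2-SVP. The calculation gives a barrier in electronic energy at B3LYP-D3/TZVP in the gas phase (above the reactant as the data set optimised it on its own) that comes to 60.9 kcal/mol. Between the two sides it gives a -24.0 kcal/mol reaction energy in electronic energy at B3LYP-D3/TZVP in the gas phase (between the molecules of the two sides, each as the data set optimised it on its own). For the way back it gives an 84.9 kcal/mol reverse barrier in electronic energy at B3LYP-D3/TZVP in the gas phase (above the product as the data set optimised it on its own).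

I take the verdicts one at a time. On the barrier: the blind forecast of 30.0 kcal/mol for the barrier in electronic energy at B3LYP-D3/TZVP in the gas phase (above the reactant as the data set optimised it on its own) lies 30.9 kcal/mol under the calculated value. On the forming bond: the blind forecast of 2.25 Å for C2-C5 at the transition state is 0.38 Å shorter than the calculated value. On the breaking bond: the forecast of 2.05 Å for C5-N6 is 0.21 Å shorter than the calculated value. On the position of the saddle point: the blind forecast that the transition state would be central holds: the saddle point is central.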